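`C/[N:1]=[CH:4]/[CH:5]=[C:9](/c1ccc(Br)cc1)[O:2][C:8](C)=O`

In the reactant, N1 carries a methyl group and is joined by a double bond to C4, which bears one hydrogen. C5 also bears one hydrogen and stands between C4 and C9, linked to C4 by a single bond and to C9 by a double bond. C9 carries a phenyl ring with a bromine atom in the para position, and it also carries O2. O2 holds the acetyl group: C8 is its carbonyl carbon, with a methyl group and a carbonyl oxygen attached. The reaction as drawn is `C/[N:1]=[CH:4]/[CH:5]=[C:9](/c1ccc(Br)cc1)[O:2][C:8](C)=O>>C[N:1](/[CH:4]=[CH:5]\[C:9](c1ccc(Br)cc1)=[O:2])[C:8](C)=O`. Four bonds lie along the chain from O2 to N1, through C9, C5 and C4, and C8 stands at the oxygen end of that chain. In the product, C8 stands on N1, so the acetyl group has passed from O2 to N1. One bond forms and one breaks: N1-C8 forms and O2-C8 breaks. Along the chain, C4-C5 rises to a double bond and C9-O2 rises to a double bond, while N1-C4 drops to a single bond and C5-C9 drops to a single bond. N1 is now an amide nitrogen, bearing the methyl group, C4 and C8. C9 is now a ketone carbon, bearing the phenyl ring, C5 and O2. Each side has three double bonds outside the phenyl ring, and neither side shows a formal charge. The step is therefore a transfer of one acetyl group within one molecule, and the phenyl ring and the two methyl groups remain as drawn. How high is the barrier to this transfer?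

Energies are electronic, at B3LYP-D3(BJ)/def2-SVP; the barrier is counted from the minimum at the reactant end of the path; each number in a solvent rests on single points at the gas-phase geometries and is set against the gas phase; 0.5 kcal/mol or less counts as about the same. For this acetyl transfer the calculation finds a barrier of 7.0 kcal/mol in the gas phase. The conductor-like model lowers the barrier by 1.8 kcal/mol in acetonitrile and lowers it by 0.9 kcal/mol in toluene. SMD lowers the barrier by 1.9 kcal/mol in acetonitrile and lowers it by 1.1 kcal/mol in toluene. For each solvent the two continuum models, the conductor-like one and SMD, give barriers within 0.5 kcal/mol of each other. Charges are IAO charges. The labelled atoms are N1, the imine nitrogen as drawn, then C4, C5 and C9 of the chain, O2, the oxygen on C9, and C8, the carbonyl carbon of the acetyl group; at them N1-C8 forms, O2-C8 breaks, C4-C5 rises to a double bond, C9-O2 rises to a double bond, N1-C4 drops to a single bond and C5-C9 drops to a single bond. At the transition state the labelled atoms bear about as much charge, signs aside, as at the reactant end of the path. In every 100 steps computed alike whose labelled atoms bear about as much charge, signs aside, at the transition state, acetonitrile in the conductor-like model lowers the barrier in 46, raises it in 18 and leaves it about the same in 36: this step belongs to the 46 with the lower barrier; in SMD acetonitrile lowers this step's barrier.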